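The discussion opens at the reactant end of the path, with the two molecules on the left of this reaction as drawn, each with all its bonds in place: `C1CC1[NH2+:1][BH3-:8].CC(=O)OC[CH:6]=[O:9]>>C1CC1[NH:1][BH2:8].CC(=O)OC[CH2:6][OH:9]`. The step drawn here, read from left to right, is a transfer of two hydrogens from an amine borane to a carbonyl group.

The amine borane holds a cyclopropyl ring of three carbons. That ring is attached to N1, which carries two hydrogens, H1 among them, and a bond to B8. B8 carries three hydrogens, H8 among them. N1 bears a formal positive charge and B8 a formal negative one. In the other molecule, C6 and O9 make up the aldehyde group, and C6 is joined to a methylene group that carries the ester oxygen of an acetate.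

Reading across the arrow, H1 passes from N1 to O9, and H8 passes from B8 to C6. H1-O9 and H8-C6 form. H1-N1 and B8-H8 break. C6-O9 drops to a single bond. The formal charges on N1 and B8 are gone in the drawn product. Left open by the drawing are the energy of this change and the place of its transition state.

Unless something else is named, an energy here is an electronic energy at B3LYP-D3(BJ)/def2-SVP in the gas phase and a barrier is counted from the complex of the two partners. By bond order is meant the Wiberg bond order in the IAO basis.

H1 and H8 are the atoms to look at: the point at 1% of the stretch of the path in which the bonds change has an electronic energy at B3LYP-D3(BJ)/def2-SVP in the gas phase of 3.2 kcal/mol above the complex of the two partners, with 1.80 Å for H1-O9 (bond order 0.07), 2.11 Å for H8-C6 (0.06), 1.03 Å for H1-N1 (0.82), 1.23 Å for B8-H8 (0.89).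

Where does the transition state lie along the transfer of H1 and H8? 49% of the stretch of the path in which the bonds change lies before the transition state. How far have H1-O9, H8-C6, H1-N1 and B8-H8 come at that transition state? Early or late is judged here by the bond orders: on average the four forming and breaking bonds have come 41% of their way at the transition state (early under 40%, late over 60%), which makes it central; the place on the way, in per cent of the stretch, is a second measure. For these same four bonds, H1-O9, H8-C6, H1-N1 and B8-H8, along the path the bonds change in one stage.

How high does the path reach during the transfer of H1 and H8? For this transfer of H1 and H8, the calculation gives a barrier of 8.9 kcal/mol at B3LYP-D3(BJ)/def2-SVP in the gas phase, in electronic energy, above the complex of the two partners. Beside it, for the same H1 and H8, stands a barrier of 13.0 kcal/mol at ωB97M-V/def2-TZVP//B3LYP-D3(BJ)/def2-SVP in the gas phase, in electronic energy, above the complex of the two partners.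

H1 and H8 are again the atoms to look at: the point at 97% of the stretch of the path in which the bonds change has an electronic energy at B3LYP-D3(BJ)/def2-SVP in the gas phase of 10.9 kcal/mol below the complex of the two partners, with 0.98 Å for H1-O9 (bond order 0.78), 1.11 Å for H8-C6 (0.88), 1.83 Å for H1-N1 (0.09), 1.95 Å for B8-H8 (0.06).

The point at 97% of that stretch is not the path's end: its energy stands 11.4 kcal/mol above the minimum at the product end of the path. Over the whole step the calculation arrives at a -22.3 kcal/mol reaction energy at B3LYP-D3(BJ)/def2-SVP in the gas phase, in electronic energy, between the minima at the two ends of the path.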